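`CC(C)O[c:3]1[c:13]([O:8][CH2:9][CH:2]=[CH2:4])[cH:1][cH:12][cH:5][cH:11]1`

Take the reactant and read off what sits around the reacting atoms. It has a benzene ring of six carbons with two oxygen substituents on adjacent atoms. C13 carries O8, and O8 carries an allyl chain that runs C9, C2, C4, with a terminal double bond between C2 and C4. The next ring carbon, C3, carries an isopropoxy group and no hydrogen. Here is the step as drawn: `CC(C)O[c:3]1[c:13]([O:8][CH2:9][CH:2]=[CH2:4])[cH:1][cH:12][cH:5][cH:11]1>>CC(C)O[C@:3]1([CH2:4][CH:2]=[CH2:9])[C:13](=[O:8])[CH:1]=[CH:12][CH:5]=[CH:11]1`. As drawn, from left to right, this step is a Claisen-type [3,3]-sigmatropic rearrangement of an allyl vinyl or allyl aryl ether, sulfide or amine.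

What changes? C3-C4 forms and O8-C9 breaks. C13-O8 rises to a double bond, C9-C2 rises to a double bond and C2-C4 drops to a single bond. In the ring, C1-C12 and C5-C11 rise to double bonds. C3-C13, C11-C3, C5-C12 and C13-C1 drop to single bonds. You can see from the drawing that C3 ends up bearing both the isopropoxy group and the allyl chain, now attached through C4, and that C13 is a ketone carbon.

What would you expect from these structures alone? The forecaster expected one stage, with a single transition state and no intermediate. It reasoned that O8-C9 would change ahead of C3-C4. The forecaster thought that O8-C9 would be weak and that growing carbonyl character at C13 would drive the opening motion. It argued that C3-C4 would lag at a substituted ring carbon that would have to give up the aromatic ring. The forecaster expected a late transition state because the aromatic ring would be lost and a quaternary centre would be made. It judged that the isopropoxy group on C3 would push the barrier up. A boat path and a product lying above the reactant should push it up as well.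

Two conventions come next. Unless something else is named, barriers are counted from the minimum at the reactant end of the path and given in electronic energy, in the gas phase, at B3LYP-D3(BJ)/def2-SVP. This step's numbers are for its boat transition state. Bond orders are Wiberg bond orders in the IAO basis and charges are IAO charges.

Now keep your eye on C3-C4 and O8-C9 as you walk the path. 24% into the stretch of the path in which the bonds change, the electronic energy at B3LYP-D3(BJ)/def2-SVP in the gas phase stands at 26.1 kcal/mol above the minimum at the reactant end of the path; C3-C4 is 2.61 Å long (bond order 0.07), O8-C9 is 1.92 Å long (0.56).

Where does the transition state lie? The transition state lies at 60% of the stretch of the path in which the bonds change. The blind forecast that the transition state would be late does not hold: at the transition state the two forming and breaking bonds stand, on average, at 59% of their change in bond order; under 40% counts as early and over 60% as late, so it is central; the per cent of the stretch measures something else, the place on the way.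

How many stages does the path have? The blind forecast that the path would run in one stage holds: along the path the bonds change in one stage.

And do the two bonds change together or one after the other? The forecast that O8-C9 would change before C3-C4 along the path holds: along the path C3-C4 lags behind O8-C9. O8-C9 is half changed at 31% of the stretch of the path in which the bonds change, while C3-C4 is half changed at 71% of that stretch.

Return to C3-C4 and O8-C9 for one more point on the path. 74% into the stretch of the path in which the bonds change, the electronic energy at B3LYP-D3(BJ)/def2-SVP in the gas phase stands at 33.2 kcal/mol above the minimum at the reactant end of the path; C3-C4 is 2.08 Å long (bond order 0.50), O8-C9 is 2.54 Å long (0.08). The path goes on beyond the point at 74% of that stretch: the energy there is still 18.2 kcal/mol above the minimum at the product end of the path. The step comes with a 15.0 kcal/mol reaction energy at B3LYP-D3(BJ)/def2-SVP in the gas phase, in electronic energy, between the minima at the two ends of the path.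

How high is the barrier? The calculation gives a barrier of 42.1 kcal/mol at ωB97M-V/def2-TZVP//B3LYP-D3(BJ)/def2-SVP in the gas phase, in electronic energy, above the minimum at the reactant end of the path. Beside it stands a barrier of 34.4 kcal/mol at B3LYP-D3(BJ)/def2-SVP in the gas phase, in electronic energy, above the minimum at the reactant end of the path. The blind forecast of 38.0 kcal/mol for the barrier in electronic energy above the minimum at the reactant end of the path at B3LYP-D3(BJ)/def2-SVP in the gas phase proved 3.6 kcal/mol too high.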